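The bonds to watch in `C[C@@H:4]1[S:2][CH:5]=[C:7]1c1ccoc1>>C/[CH:4]=[C:7](\c1ccoc1)[CH:5]=[S:2]` are S2-C4, S2-C5, C7-C4 and C5-C7. As drawn, from left to right, this step is a four-electron ring opening of a 2H-thiete. What do you have on the left? You have a four-membered ring of S2, C4, C5 and C7, with sulfur joined to both C4 and C5 and a double bond between C5 and C7. What sits at the reacting atoms? C4 carries a methyl group and a hydrogen and is a stereocentre, C5 carries a hydrogen, and C7 carries a furan ring. Which bond breaks? S2-C4 breaks, and that opens the four-membered ring. What happens to the other three bonds? S2-C5 rises to a double bond, C7-C4 rises to a double bond, and C5-C7 drops to a single bond. What is new in the product, `C/[CH:4]=[C:7](/[CH:5]=[S:2])c1ccoc1`? It is an open chain with a thioaldehyde end at C5, and C4 is now an alkene carbon and no longer a stereocentre. Gas phase, electronic energies, barriers from the reactant at its lowest located minimum; the geometries come from B3LYP-D3(BJ)/def2-SVP. At M06-2X/def2-TZVP this step's barrier is 28.2 kcal/mol, at ωB97M-V/def2-TZVP 28.0 kcal/mol: a move by -0.2 kcal/mol. In its class the 106 steps computed alike have a median move of 0.0 kcal/mol; eight of ten are found in the span from -0.2 kcal/mol to +0.6 kcal/mol: this step lies at the lower edge of that span. The class's median move, 0.0 kcal/mol, is slight, and the allowance is what counts; what carries over to a next step computed alike is the barrier at M06-2X/def2-TZVP plus the class's median, with an allowance of 0.6 kcal/mol, as an estimate of the barrier at ωB97M-V/def2-TZVP: of the steps counted, eight of ten or more bear that out. The bare distance between this step's two barriers is 0.2 kcal/mol; the class's median added gives a sum of 28.2 kcal/mol, 0.2 kcal/mol away: within the allowance. The 106 steps counted include this step.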